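Groups on the ring: in `CCC[C:11]1=[C:7](C)[CH2:10][CH:8]=[CH:6][CH2:3]1>>CCC[c:11]1[c:7](C)[cH:10][cH:8][cH:6][cH:3]1.[H][H]` the reacting carbons C10 and C3 are ring methylene carbons, and each has one substituted neighbour, C7 with a methyl group beside C10 and C11 with a propyl group beside C3. The step drawn here, read from left to right, is a loss of dihydrogen from a cyclohexa-1,4-diene to an arene. The reactant `CCC[C:11]1=[C:7](C)[CH2:10][CH:8]=[CH:6][CH2:3]1` is a six-membered ring with two drawn double bonds, C7-C11 and C6-C8. C10 lies between C7 and C8, and C3 lies between C11 and C6, which places the two methylene carbons across the ring from each other, with two ring atoms between them on either side. Each carries two hydrogens; the ones that leave are H10 on C10 and H3 on C3. Two bonds break, H10-C10 and C3-H3, and one forms, H10-H3, giving `[H][H]`. New in `CCC[c:11]1[cH:3][cH:6][cH:8][cH:10][c:7]1C` is the arene ring: C10 and C3 each bear one hydrogen, and C10-C7, C10-C8, C11-C3 and C3-C6, drawn single in the reactant, gain double-bond character as arene ring bonds. The geometries come from B3LYP-D3(BJ)/def2-SVP; the barriers, electronic energies in the gas phase, count from the reactant at its lowest located minimum. This step's barrier is 49.9 kcal/mol at M06-2X/def2-TZVP and 49.0 kcal/mol at ωB97M-V/def2-TZVP: it moves by -0.9 kcal/mol. The class's own record, 100 steps computed alike: a median move of -0.8 kcal/mol, eight of ten from -1.0 kcal/mol to -0.4 kcal/mol: this step lies inside that span. What to allow for on a next step of this class computed alike: 0.4 kcal/mol around the barrier at M06-2X/def2-TZVP with the class's median added, as in eight of ten or more of these steps. 0.9 kcal/mol is this step's miss with nothing added, 0.1 kcal/mol its miss with the median added (49.9 kcal/mol gives 49.1 kcal/mol, against 49.0 kcal/mol at ωB97M-V/def2-TZVP); the second is within the allowance. This step is itself among the 100 steps counted.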